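Read from the structures, the step is `FC(F)(F)[C:4]1=[C:3](c2ccccc2Cl)[C@@H:9]2CC[C@H:5]1[C:1]2=[O:7]>>[O+:7]#[C-:1].FC(F)(F)[C:4]1=[CH:5]CC[CH:9]=[C:3]1c1ccccc1Cl`. As drawn, from left to right, this step is a cheletropic loss of carbon monoxide from a cyclic ketone to a diene. The reactant is a bicyclic ketone: its carbonyl carbon C1, double-bonded to O7, forms a one-atom bridge between the two bridgehead carbons C5 and C9, each of which carries one hydrogen. C5 is bonded to C4, which bears the trifluoromethyl group, and C9 is bonded to C3, which bears an ortho-chlorophenyl group. C3 and C4 share a carbon-carbon double bond and form a two-carbon bridge. A pair of methylene groups forms the second two-carbon bridge between C5 and C9. Apart from C1, these carbons make up a six-membered ring. Two bonds break, C9-C1 and C5-C1, and C1 leaves with O7 as carbon monoxide. That product is drawn with a triple bond C1-O7, a negative formal charge on C1 and a positive formal charge on O7. In the six-membered ring, C9-C3 rises to a double bond, C4-C5 rises to a double bond, and C3-C4 drops to a single bond. C3 and C4 are the inner carbons of the diene, and C5 and C9 are its ends. Every structure stays as optimised in the gas phase; a solvent model changes the energy alone; barriers are told in electronic energy, at B3LYP-D3(BJ)/def2-SVP; the zero of every barrier is the reactant at its lowest located minimum. From a conductor-like polarizable continuum model of acetonitrile to the SMD (solvation model based on density) continuum model of acetonitrile this step's barrier goes from 36.9 kcal/mol to 38.1 kcal/mol: a change of +1.2 kcal/mol. Taking the 453 counted steps of the class together, a median shift of +1.3 kcal/mol is found, and a span of +1.0 kcal/mol to +2.1 kcal/mol for eight of ten; this step belongs to those counted and lies within that span. Should a further step of the class come up, to get the barrier in the SMD model of acetonitrile, add 1.3 kcal/mol to the one in the conductor-like model of acetonitrile; the margin on that is 0.8 kcal/mol, the span's greatest distance from the median; no error of a continuum model is in that margin, only the spread of the shift; with 0.8 kcal/mol of margin on 1.3 kcal/mol, eight cases of ten share the sign of the shift, while its size runs from +1.0 kcal/mol to +2.1 kcal/mol. Taking this step as the case, 36.9 kcal/mol plus 1.3 kcal/mol is 38.2 kcal/mol, while the SMD model of acetonitrile gives 38.1 kcal/mol; the gap, 0.1 kcal/mol, lies inside the margin; with nothing added the gap would be 1.2 kcal/mol.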